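The step under examination is the following, and the answer begins at the bonds that change: `Oc1nnc(-c2ccncc2)c2n[c:1]([I:3])c(Br)n12.[Cu:2]<-1([N:5]2C(=[O:6])CCC2)<-[NH:4](CC[NH]1C)C>>[Cu:2]<-1([I:3])([N:5]2CCCC2=[O:6])(<-[NH](CC[NH:4]1C)C)[c:1]1nc2n(c(nnc2-c2ccncc2)O)c1Br`. As the drawing has it, Cu2-C1 and Cu2-I3 form while C1-I3 breaks. The step is the cleavage of an aryl-halogen bond at a neutral copper complex, an oxidative addition.

The aryl halide is a fused heteroaromatic system of a five-membered ring and a six-membered ring that share a carbon and a nitrogen. The five-membered ring carries I3 on C1, with a bromine on the neighbouring ring carbon. The six-membered ring carries a hydroxyl group and a pyridyl group. The neural network potential OrbMol v2 supplied both geometries and energies. The candidate then reads off the metal. At the start Cu2 bears dimethylethylenediamine and a deprotonated pyrrolidinone. The lactam is attached through its ring nitrogen N5, and O6 is its carbonyl oxygen. H4 sits on one amine nitrogen of the diamine, and each of the diamine nitrogens also bears a methyl group. The complex was taken as a singlet at all three points.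

The atoms that move are therefore C1, I3 and Cu2, while the bromine, the hydroxyl group and the pyridyl group remain as substituents of the ring system. In the end drawing the lactam and the diamine both remain on Cu2. At the start the two molecules form a single complex. At the start the aryl halide lies beside the complex and is not bound to Cu2, so the barrier holds its whole approach.

The drawing leaves several questions open. How far has C1-I3 stretched at the top of the barrier? How has the metal settled onto C1 and I3 by then? Do H4 and O6 draw together along the path? What energy does the climb demand, and where does the end point lie?

The geometry answers the first three in turn. In the starting form C1-I3 is 2.06 Å, at the top of the barrier 2.33 Å, in the final form 2.92 Å. At the top of the barrier Cu2-C1 is 2.03 Å, in the final form 1.89 Å. At the top of the barrier Cu2-I3 is 2.56 Å, in the final form 2.51 Å. The angle C1-Cu2-I3 is 60° at the top of the barrier and 82° in the final form. Attention then passes to the lactam on the metal. At the top of the barrier the angle N5-Cu2-C1 is 98°, in the final form 89°. Cu2-N5 passes from 1.98 Å at the top of the barrier to 1.95 Å in the final form. The last distance links the lactam to the diamine. In the starting form the distance H4···O6 is 2.0 Å, at the top of the barrier 1.8 Å, in the final form 1.7 Å.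

OrbMol v2 imitates ωB97M-V/def2-TZVPD; a small network trained at that level on like steps corrected the electronic energies. The remaining questions concern the energy profile. The scale is gas-phase electronic energy, from the first minimum. The path from the start passes over a saddle point 10.0 kcal/mol above the start. Only one starting arrangement and conformer of the partners was followed. The second minimum sits 3.5 kcal/mol above the first. At the end of this step one nitrogen of the chelating ligand is held only loosely by copper.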